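My first look is through the forecaster's eyes. The forecaster pictured one ring closure in which a four-carbon chain would add across a vinyl group. I keep that thought and set the atoms down before going on.

What do the drawings say? Partner A is `[CH2:6]=[CH:1]/[CH:2]=[CH:3]/SC`, which bears C1, C2, C3 and C6, and partner B is `C=CC(=O)[CH:8]=[CH2:5]`, which bears C5 and C8. The methylthio group sits on C3. The carbonyl carbon is joined to C8, and C5 is the free methylene end of that vinyl group. C6 is the free methylene end of the other chain. C6-C8 forms. C3-C5 forms. C1-C2 rises to a double bond. C6-C1 drops to a single bond, C2-C3 drops to a single bond, and C8-C5 drops to a single bond. The product is `C=CC(=O)[C@@H]1CC=C[C@@H](SC)C1`, a ring of six atoms as drawn.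

Now the forecaster's reasoning on the height of the climb. The forecaster reasoned that sulfur would push electron density mainly toward C6. It reasoned that the carbonyl group would pull density most strongly from C5. The carbons that should pair most naturally would then be crossed in this mode of addition. The forecaster concluded that the electronic match would be only moderate, and that the barrier should sit above that of the best pairing.

Then the geometry. The forecaster argued that C5 would be the most electron-deficient site. It expected the bond to C5 to be the more advanced of the two at the saddle point. The bond at C8 should trail, in the forecaster's view, and should be the longer one. Both contacts were expected to remain distant from single-bond values. The chain's own bonds were expected to have shifted only in part. The forecaster inferred that the transition state would lie on the early side.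

That is the forecast. I commit to it and move to the calculation.

Geometry comes before energy. The reacting atoms form a ring of six atoms at the saddle point, exo, with the ketone s-cis. I take the bond next to the carbonyl group. The optimised saddle point has C6-C8 at 2.39 Å at the transition state. On that contact, the forecast of 2.40 Å for C6-C8 came out 0.01 Å too long, which counts as a hit. Now the bond at the carbon that bears sulfur. The same structure shows C3-C5 at 2.08 Å. The forecast of 2.22 Å for C3-C5 came out 0.14 Å too long, which counts as a hit.

How far have the bonds come? I need a convention here: the charges are IAO charges and the bond orders are of Wiberg's kind, in the IAO basis, at B3LYP-D3(BJ)/def2-SVP. By that count, C6-C8 has covered 30% of the way to its product bond order at the transition state, and C3-C5 has covered 45% of the way to its product bond order. Averaging is done for me: the two forming bonds have made 38% of their change in bond order on average. Where does that place the saddle point along the path? The blind forecast that the transition state would be early holds: the saddle point is early.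

Does charge move between the two molecules? In the calculation, partner A has given up 0.12 e of charge at the transition state. The orbitals are the next thing to check, and the gap from the HOMO of partner B to the LUMO of partner A at B3LYP-D3(BJ)/def2-SVP, 6.0 eV, is larger than the gap from the HOMO of partner A to the LUMO of partner B at B3LYP-D3(BJ)/def2-SVP, 3.3 eV.

Now the energy. The convention stands in front: energies are given in electronic energy at ωB97M-V/def2-TZVP//B3LYP-D3(BJ)/def2-SVP in the gas phase, unless something else is named, and a barrier is counted from the separated molecules. What does bending each molecule into shape cost? Here the electronic distortion energy of partner A at B3LYP-D3(BJ)/def2-SVP in the gas phase, 20.2 kcal/mol, is larger than that of partner B, 10.9 kcal/mol. Against that cost stands an electronic interaction energy of -22.1 kcal/mol between the two distorted partners at the transition state at B3LYP-D3(BJ)/def2-SVP in the gas phase. The far side of the path is worth one glance, and the computed result is a -45.5 kcal/mol reaction energy in electronic energy between the separate, relaxed molecules of the two sides at ωB97M-V/def2-TZVP//B3LYP-D3(BJ)/def2-SVP in the gas phase. The climb itself is what remains. I find a 15.3 kcal/mol barrier in electronic energy above the separated molecules at ωB97M-V/def2-TZVP//B3LYP-D3(BJ)/def2-SVP in the gas phase. For this height, the blind forecast of 15.5 kcal/mol for the barrier in electronic energy above the separated molecules at ωB97M-V/def2-TZVP//B3LYP-D3(BJ)/def2-SVP in the gas phase came out 0.2 kcal/mol too high, which counts as a hit.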